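Start with what sits around the reacting atoms. In the furan `O=C[c:3]1[cH:8][cH:2]o[cH:5]1` the ring carbons C2 and C5 both flank the ring oxygen, and C5 is also bonded to C3, which bears a formyl group. In the aldehyde `C1CC1[CH:9]=[O:7]` the carbonyl carbon C9 is attached to a cyclopropyl ring, and O7 is the carbonyl oxygen. The product `O=C[C:3]1=[CH:8][C@@H:2]2O[C@H:5]1[C@@H:9](C1CC1)[O:7]2` is a bicycle with two oxygen bridges. To get there, C5-C9 forms and C2-O7 forms, while C9-O7, C2-C8 and C3-C5 drop to single bonds and C3-C8 rises to a double bond. The reacting atoms make up a ring of six at the transition state, in the exo arrangement.

What would one guess from the drawings alone? The forecaster reasoned that the furan would have to give up the stabilisation of its flat ring on the way to the bicycle. It thought that the formyl group on C3 should pull electron density out of the ring, and that the pairing with a carbonyl partner should therefore offer no strong electronic match. The barrier was expected to be costly on those grounds. The forecaster argued that the carbonyl pi bond consumed should be stronger than a carbon-carbon one, and that the new carbon-oxygen single bond would fail to pay it back. The product side was expected to lie above the starting materials.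

Now the numbers need a convention: energies are given in electronic energy at ωB97M-V/def2-TZVP//B3LYP-D3(BJ)/def2-SVP in the gas phase, unless something else is named, and a barrier is counted from the separated molecules. For this saddle point the calculation finds a 29.1 kcal/mol barrier in electronic energy above the separated molecules at ωB97M-V/def2-TZVP//B3LYP-D3(BJ)/def2-SVP in the gas phase. On the height of the climb, the blind forecast of 33.0 kcal/mol for the barrier in electronic energy above the separated molecules at ωB97M-V/def2-TZVP//B3LYP-D3(BJ)/def2-SVP in the gas phase came out 3.9 kcal/mol too high. The balance between the two sides comes out as a reaction energy of 4.3 kcal/mol in electronic energy between the separate, relaxed molecules of the two sides at ωB97M-V/def2-TZVP//B3LYP-D3(BJ)/def2-SVP in the gas phase. The blind forecast of 8.0 kcal/mol for the reaction energy in electronic energy between the separate, relaxed molecules of the two sides at ωB97M-V/def2-TZVP//B3LYP-D3(BJ)/def2-SVP in the gas phase came out 3.7 kcal/mol too high.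

The same saddle point can be quoted from another starting point. The two partners form a complex on their way in, and from it the computed climb is a 32.9 kcal/mol barrier in electronic energy above the complex of the two partners at ωB97M-V/def2-TZVP//B3LYP-D3(BJ)/def2-SVP in the gas phase. At the level of the geometry itself, counted from the complex of the two partners the barrier in electronic energy at B3LYP-D3(BJ)/def2-SVP in the gas phase is 5.8 kcal/mol higher than counted from the separated molecules. Keep basis-set superposition in mind: with a double-zeta basis, partners that sit close use each other's basis functions, so the complex and the saddle point both come out a few kcal/mol too low relative to the separated molecules.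

The remaining choice is the level applied to the fixed geometries. Set side by side, the barrier in electronic energy above the separated molecules in the gas phase, always with the saddle point and the minima on both sides as optimised at B3LYP-D3(BJ)/def2-SVP, comes to 27.6 kcal/mol at B3LYP-D3(BJ)/def2-SVP, 26.5 kcal/mol at B3LYP-D3(BJ)/6-31G(d), 23.7 kcal/mol at PBE0-D3(BJ)/def2-SVP, 25.8 kcal/mol at PBE0-D3(BJ)/def2-TZVP and 29.1 kcal/mol at ωB97M-V/def2-TZVP. Against the geometry's own level, in electronic energy in the gas phase, the change from B3LYP-D3(BJ)/def2-SVP to B3LYP-D3(BJ)/6-31G(d)//B3LYP-D3(BJ)/def2-SVP lowers the barrier, counted from the separated molecules, by 1.2 kcal/mol. With the other functional, in electronic energy in the gas phase, the change from B3LYP-D3(BJ)/def2-SVP to PBE0-D3(BJ)/def2-SVP//B3LYP-D3(BJ)/def2-SVP lowers the barrier, counted from the separated molecules, by 3.9 kcal/mol. Finally, in electronic energy in the gas phase, the change from B3LYP-D3(BJ)/def2-SVP to PBE0-D3(BJ)/def2-TZVP//B3LYP-D3(BJ)/def2-SVP lowers the barrier, counted from the separated molecules, by 1.8 kcal/mol.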